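The forecaster thought at once of a cycloaddition between a four-carbon diene unit and a two-carbon alkene. The drawn structures say as much. Partner A is `[CH2:6]=[CH:3]/[CH:4]=[CH:2]/COC`, which bears C2, C3, C4 and C6, and partner B is `N#C/[CH:8]=[CH:1]/Cl`, which bears C1 and C8. The methoxymethyl group hangs on C2, the other diene end C6 is a plain methylene, the cyano group stands on C8 and the chlorine on C1. Two new bonds are needed, C6-C1 forms and C2-C8 forms, and a cyclohexene is the result. In the drawn product C3-C4 rises to a double bond.

The forecaster reasoned that the cyano group would polarise the alkene and make C1 its electrophilic carbon. It reasoned that the unsubstituted C6 should be the most nucleophilic end of the diene. The bond from C6 to C1 was therefore expected to be the tighter of the two at the saddle point. The forecaster argued that the bond at the substituted C2 and the cyano-bearing C8 should stay more open. On the barrier, the forecaster reasoned that a single cyano group with a chlorine beside it should give only limited help, and that joining two free molecules into one should cost free energy as well. From the stretched new bonds and a diene that it pictured as still conjugated, the forecaster concluded that the transition state would be central.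

Now to what the optimised saddle point looks like. The reacting atoms form a ring of six atoms in the exo arrangement, and the path has a single stage. The methylene end comes first in this reading: the structure shows a C6-C1 distance of 2.15 Å at the transition state. For this contact, the forecast of 2.15 Å for C6-C1 is exactly the calculated value and counts as a hit. At the other end of the diene the calculation finds a C2-C8 distance of 2.40 Å. The forecast of 2.45 Å for C2-C8 is 0.05 Å longer than the calculated value and counts as a hit.

Distances alone do not tell how much bonding there is, and a convention is needed for that: charges are IAO charges and bond orders are Wiberg bond orders in the IAO basis, at B3LYP-D3(BJ)/def2-SVP. By that measure C6-C1 has made 40% of its change in bond order at the transition state, and C2-C8 has made 28% of its change in bond order. The old double bonds can be read in the same way, with a C6-C3 bond order of 1.47, a C4-C2 bond order of 1.52 and a C1-C8 bond order of 1.43. The bond in the middle of the diene has a C3-C4 bond order of 1.37. As a summary of the two new bonds, on average the two forming bonds stand at 34% of their change in bond order. On where the saddle point lies along the way, the blind forecast that the transition state would be central does not hold: the saddle point is early.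

Electrons move between the two molecules as well: partner A has given up 0.16 e of charge at the transition state.

What remains is the height of the climb. Before any energy, the convention: what follows is free energy (harmonic, 1 M) at ωB97M-V/def2-TZVP on geometries from B3LYP-D3(BJ)/def2-SVP in the gas phase wherever nothing else is named, with each barrier counted from the separated molecules. The reaction as a whole comes with a reaction energy of -30.6 kcal/mol in free energy (harmonic, 1 M) between the separate, relaxed molecules of the two sides at ωB97M-V/def2-TZVP//B3LYP-D3(BJ)/def2-SVP in the gas phase. The treatment that supplied the structures gives a barrier in free energy (harmonic, 1 M) above the separated molecules at B3LYP-D3(BJ)/def2-SVP in the gas phase that comes to 24.2 kcal/mol. The reference treatment yields a barrier in free energy (harmonic, 1 M) above the separated molecules at ωB97M-V/def2-TZVP//B3LYP-D3(BJ)/def2-SVP in the gas phase that comes to 30.7 kcal/mol. Set against that number, the blind forecast of 28.0 kcal/mol for the barrier in free energy (harmonic, 1 M) above the separated molecules at ωB97M-V/def2-TZVP//B3LYP-D3(BJ)/def2-SVP in the gas phase lies 2.7 kcal/mol under the calculated value.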